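I start with what is drawn in `[CH2:3]=[CH:8][CH2:1][S:6][CH:5]=[CH2:7]`. S6 sits in the middle. On one side it holds the methylene C1, which carries the vinyl pair C8 and C3. On the other side it holds C5, which is doubly bonded to the terminal methylene C7. I have an allyl group and a vinyl group on one sulfur.

Now the product, `[CH2:3]([CH:8]=[CH2:1])[CH2:7][CH:5]=[S:6]`. C3 is joined to C7 there. S6 is no longer joined to C1. I commit to the bond list. C7-C3 forms. S6-C1 breaks. C5-S6 rises to a double bond, and C1-C8 rises to a double bond. C7-C5 drops to a single bond, and C8-C3 drops to a single bond. That makes six bonds changing in one step, and two carbon ends that were apart become neighbours.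

I count the reacting atoms: C3, C8, C1, S6, C5, C7. At the saddle point they form a ring of six atoms, and its shape is a boat. The saddle point and the minima on both sides were optimised at B3LYP-D3(BJ)/def2-SVP in the gas phase. Every other level here is a single point on those geometries.

What is open? How high is the barrier? How much does that number move when I change the level and keep the geometries? Which way does each change go?

I need a convention before any energy: unless something else is named, an energy here is an electronic energy at B3LYP-D3(BJ)/def2-SVP in the gas phase, and a barrier is counted from the reactant at its lowest located minimum.

Shifts come ahead of the barriers. I take the other two levels one after another. The calculation gives this for the step to the next level: in electronic energy in the gas phase, the change from B3LYP-D3(BJ)/def2-SVP to PBE0-D3(BJ)/def2-TZVP//B3LYP-D3(BJ)/def2-SVP raises the barrier, counted from the reactant at its lowest located minimum, by 3.3 kcal/mol. For the remaining level, in electronic energy in the gas phase, the change from B3LYP-D3(BJ)/def2-SVP to ωB97M-V/def2-TZVP//B3LYP-D3(BJ)/def2-SVP raises the barrier, counted from the reactant at its lowest located minimum, by 7.7 kcal/mol.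

Now the barriers themselves, in the same order of levels. According to the calculation, on the geometries optimised at B3LYP-D3(BJ)/def2-SVP, the saddle point's and those of the minima on both sides, the barrier in electronic energy above the reactant at its lowest located minimum in the gas phase comes to 25.6 kcal/mol at B3LYP-D3(BJ)/def2-SVP, 28.9 kcal/mol at PBE0-D3(BJ)/def2-TZVP and 33.3 kcal/mol at ωB97M-V/def2-TZVP.

Last, the two sides of the reaction. How does the thioaldehyde product stand against the sulfide? At the geometry's own level the calculation gives a reaction energy of -2.7 kcal/mol in electronic energy between the separate, relaxed molecules of the two sides at B3LYP-D3(BJ)/def2-SVP in the gas phase. Next I find a reaction energy of -0.9 kcal/mol in electronic energy between the separate, relaxed molecules of the two sides at PBE0-D3(BJ)/def2-TZVP//B3LYP-D3(BJ)/def2-SVP in the gas phase. The remaining level gives a reaction energy of -1.6 kcal/mol in electronic energy between the separate, relaxed molecules of the two sides at ωB97M-V/def2-TZVP//B3LYP-D3(BJ)/def2-SVP in the gas phase.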